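`COC[C:1]1([N+:7](=[O:4])[O-:8])CCCCC[CH2:5]1>>COC[C:1]1=[CH:5]CCCCC1.[N:7](=[O:4])[OH:8]`

`C1CC[C:1](C2CC2)([N+:7](=[O:4])[O-:8])[CH2:5]CC1>>[O:4]=[N:7][OH:8].C1CC[C:1](C2CC2)=[CH:5]CC1`

Read from left to right, both reactions drawn here are of one class: each is a five-centre loss of nitrous acid from a nitroalkane.

One group on C1 is all that separates the two structures: a methoxymethyl group in the methoxymethyl member, a cyclopropyl group in the cyclopropyl member. Each reactant is a cycloheptane, a seven-membered carbon ring. C1 is a ring carbon with no hydrogen, bearing that group and a nitro group through the C1-N7 bond. In the nitro group, N7 carries a formal positive charge, O4 is drawn with a double bond to N7, and O8 is drawn with a single bond and a formal negative charge. C5 is the ring neighbour of C1 and holds H5, the hydrogen that moves. The bond changes are the same in both members. H5-O8 forms, while H5-C5 and C1-N7 break. C5-C1 rises to a double bond. The methoxymethyl group is joined through its methylene carbon, which bears the methoxy oxygen, and the cyclopropyl group through one carbon of its three-membered ring. Either group stands directly on C1, an atom that loses its bond to N7 and gains the double bond to C5. The products are nitrous acid, with the former H5 on O8, and a cycloheptene that keeps the group on C1.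

Every barrier below is an electronic energy in the gas phase; one set of geometries, from B3LYP-D3(BJ)/def2-SVP, serves both levels; the two barriers have the same kind of zero: the reactant at its lowest located minimum; which barrier is the lower is said only for gaps over 1.0 kcal/mol.

At M06-2X/def2-TZVP, the methoxymethyl member has a barrier of 49.1 kcal/mol and the cyclopropyl member one of 43.3 kcal/mol: the cyclopropyl member has the lower barrier, by 5.8 kcal/mol.

At ωB97M-V/def2-TZVP one finds a barrier of 47.8 kcal/mol for the methoxymethyl member and of 41.5 kcal/mol for the cyclopropyl member: the two lie 6.3 kcal/mol apart, and the cyclopropyl member has the lower barrier.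

Between M06-2X/def2-TZVP and ωB97M-V/def2-TZVP the two barriers move by -1.3 kcal/mol (the methoxymethyl member) and -1.8 kcal/mol (the cyclopropyl member); with its sign, as the cyclopropyl member's barrier less the methoxymethyl member's, the gap reads -5.8 kcal/mol and then -6.3 kcal/mol: a move of 0.5 kcal/mol.

Across 88 counted pairs of 93 reactions in this class, the same change of level moves a barrier by 1.5 kcal/mol in the median and a pair's gap by 0.2 kcal/mol, sizes without sign; eight of ten gaps move by 0.4 kcal/mol or less; where the gap is called at M06-2X/def2-TZVP, in 45 pairs, the order holds at ωB97M-V/def2-TZVP in 42, turns in none and is too close to call in 3; this pair is one of those counted.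

If a further pair of this class is in question, take the gap at M06-2X/def2-TZVP as the estimate of the gap at ωB97M-V/def2-TZVP, usually to within 0.4 kcal/mol; the barriers themselves move at least twice as far: 1.5 kcal/mol in the median against 0.2 kcal/mol; how true either level is lies outside these numbers.

The gap of this pair moves by 0.5 kcal/mol, which lies beyond the 0.4 kcal/mol that covers eight cases of ten; the cyclopropyl member has the lower barrier at M06-2X/def2-TZVP and at ωB97M-V/def2-TZVP alike: the order holds.

How often such an estimate holds was counted on some computed cases of the class; for further cases it may hold less often.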